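Look at the drawn structures with me. The reactant is `C=C(N)C=C(C)C`, written with labels as `C[C:4](C)=[CH:5][C:7](N)=[CH2:1]`. It is an open chain of four reacting carbons. C1 is a methylene end. C7, next to it, carries the amino group. C5 bears one hydrogen. C4, the other end, carries two methyl groups. The product is `C[C:4]1(C)[CH2:1][C:7](N)=[CH:5]1`, a ring of four atoms.

Which bonds must change? C4-C1 forms and closes the ring. C7-C1 drops to a single bond. C4-C5 drops to a single bond. C7-C5 rises to a double bond. Nothing breaks.

What would you expect with the structures alone in hand? A forecaster who saw no number reasoned that a single new bond with no bond breaking should mean a continuous shift of the pi electrons, and it expected the path to run in one stage. The forecaster reasoned that the four-membered ring should cost energy and that the diene would give up its conjugation. The forecaster argued that the closure would have to pay this cost on top of the barrier of the reverse opening. The forecaster thought the two methyl groups on C4 would help and hinder ring formation alike. The forecaster held that the amino group on C7 should neither help nor hurt the transition state relative to the two ends. The forecaster judged that the new bond would have to be close to complete at the top, and it expected a late transition state.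

Now walk along the path. Two conventions come with us. On energies: unless something else is named, an energy here is an electronic energy at B3LYP-D3(BJ)/def2-SVP in the gas phase, and a barrier is counted from the minimum at the reactant end of the path. On bonding: the bond orders are of Wiberg's kind, in the IAO basis.

Keep your eye on the two chain ends, C4 and C1. How close are they on the way up? The calculation finds that at 24% of the stretch of the path in which the bonds change the electronic energy at B3LYP-D3(BJ)/def2-SVP in the gas phase is 36.8 kcal/mol above the minimum at the reactant end of the path, with C4-C1 at 2.42 Å (bond order 0.24).

Where is the top? The calculation finds that the transition state comes at 51% of the stretch of the path in which the bonds change. The height of that point comes out as a barrier of 44.1 kcal/mol in electronic energy above the minimum at the reactant end of the path at B3LYP-D3(BJ)/def2-SVP in the gas phase. On the same geometry the calculation gives a barrier of 45.3 kcal/mol in electronic energy above the minimum at the reactant end of the path at ωB97M-V/def2-TZVP//B3LYP-D3(BJ)/def2-SVP in the gas phase. On the height: the blind forecast of 42.0 kcal/mol for the barrier in electronic energy above the minimum at the reactant end of the path at B3LYP-D3(BJ)/def2-SVP in the gas phase came out 2.1 kcal/mol too low.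

Now step past the top and look at the same pair of atoms again. The calculation finds that at 74% of the stretch of the path in which the bonds change the electronic energy at B3LYP-D3(BJ)/def2-SVP in the gas phase is 37.8 kcal/mol above the minimum at the reactant end of the path, with C4-C1 at 2.00 Å (bond order 0.79).

What of the place of the summit? The blind forecast that the transition state would be late does not hold: judged by how far the bond changes have come, the transition state is central.

And how does the whole course of the path look? The forecast that the path would run in one stage holds: along the path the bonds change in one stage.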